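Let us start with what the two reactions share: the small molecule `[CH:3]#[N+:7][CH2-:1]`, whose terminal carbon C3 and methylene end C1 both reach for a cyano group. Written out with its labels, one of the two reactions reads `[CH:3]#[N+:7][CH2-:1].C1COC([C:5]#[N:8])O1>>C1COC([C:5]2=[N:8][CH2:1][N:7]=[CH:3]2)O1`. The numbering is the same in the other. Two new bonds form, C3-C5 and C1-N8. On the cyano group, C5-N8 is drawn triple in the reactant and double in the product, and so is C3-N7 in the small molecule. Whichever partner we take, the product is a five-membered ring.

Now, what have we changed? We have changed only the group on C5. C5 is itself an atom that gains a bond, so the group sits directly on a reacting atom. On one board we have `N#CC1OCCO1`, the 1,3-dioxolan-2-yl member. On the other we have `N#CC(F)(F)F`, the trifluoromethyl member.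

That leaves us some open questions. What does swapping the group do to the barrier? Does the bond at the substituted carbon look different at the saddle point? What about the bond at the other end of the cyano group, at N8? And how far does the change reach along the whole step?

We need a convention before we write any energy on the board: energies are given in electronic energy at ωB97M-V/def2-TZVP//B3LYP-D3(BJ)/def2-SVP in the gas phase, unless something else is named, and a barrier is counted from the separated molecules. With that agreed, we can take the barrier. In the calculation, going from the trifluoromethyl member to the 1,3-dioxolan-2-yl member raises the barrier in electronic energy above the separated molecules at ωB97M-V/def2-TZVP//B3LYP-D3(BJ)/def2-SVP in the gas phase by 5.8 kcal/mol, from -0.7 kcal/mol to 5.1 kcal/mol.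

Let us look at the two transition states, one bond at a time. The group stands on C5, and the next bond to ask about is C3-C5. How long is it in each member? C3-C5 at the transition state of the trifluoromethyl member, 2.19 Å, and that bond at the transition state of the 1,3-dioxolan-2-yl member, 2.17 Å, are about the same.

We walk across to the nitrogen of the cyano group. How long is C1-N8, where the methylene end arrives? C1-N8 at the transition state of the trifluoromethyl member, 2.62 Å, is longer than that bond at the transition state of the 1,3-dioxolan-2-yl member, 2.48 Å.

Lengths are one measure, and bond orders are another. For those, bond orders are Wiberg bond orders in the IAO basis, at B3LYP-D3(BJ)/def2-SVP. How far have the two new bonds come? On average the two forming bonds stand at 18% of their change in bond order at the transition state of the trifluoromethyl member, and on average the two forming bonds stand at 23% of their change in bond order at the transition state of the 1,3-dioxolan-2-yl member. Along the path as a whole, the transition state is early in both members.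

How evenly do the two bonds change in each member? The synchronicity at the transition state of the 1,3-dioxolan-2-yl member, 0.80, is larger than that at the transition state of the trifluoromethyl member, 0.73.

Where does each step end, once the ring is closed? The reaction energy in electronic energy between the separate, relaxed molecules of the two sides at ωB97M-V/def2-TZVP//B3LYP-D3(BJ)/def2-SVP in the gas phase for the trifluoromethyl member, -73.7 kcal/mol, is lower than that for the 1,3-dioxolan-2-yl member, -67.7 kcal/mol.

Let us put the barriers back on the board. How does the barrier go with the C1-N8 distance in this pair?

In this pair the lower barrier in electronic energy above the separated molecules at ωB97M-V/def2-TZVP//B3LYP-D3(BJ)/def2-SVP in the gas phase goes with the longer C1-N8 distance at the transition state.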